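`CC(C)O[C:6]1=[CH:3][C@H:5](C)[S:7](=O)(=O)[CH2:8]1>>CC(C)O[C:6](/[CH:3]=[CH:5]/C)=[CH2:8].O=[S:7]=O`

`C[C@H:5]1[CH:3]=[C:6](C2CCC2)[CH2:8][S:7]1(=O)=O>>C/[CH:5]=[CH:3]/[C:6](C1CCC1)=[CH2:8].O=[S:7]=O`

Each of the two reactions drawn here, read from left to right, is a cheletropic loss of sulfur dioxide from a 3-sulfolene to a diene.

A single group separates the two structures: the isopropoxy member carries an isopropoxy group on C6, attached through its oxygen, and the cyclobutyl member carries a cyclobutyl ring on C6, attached through a ring carbon. The rest of the two reactants is drawn alike. Each is a five-membered ring of C3, C5, S7, C8 and C6. S7 bears two oxo oxygens, C5 is a stereocentre bearing a methyl group, C8 is a methylene, and C3 and C6 share the ring's double bond. In both members two bonds break, C5-S7 and C8-S7, and S7 leaves with its two oxygens. No bond forms between atoms that were apart. In the carbon chain that remains, C3-C6 drops to a single bond. C5-C3 rises to a double bond, and C6-C8 rises to a double bond. The varied group thus sits on C6, an atom with no bond to sulfur, next to C8, which loses its bond to S7, and two bonds away from C5. The products are sulfur dioxide and an open-chain diene with C8 as its methylene end, the methyl group on C5, the C5-C3 double bond drawn trans, and the varied group still on C6.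

The energies in both media rest on the geometries optimised in the gas phase; the numbers compared are electronic energies at B3LYP-D3(BJ)/def2-SVP; a barrier means, for both members, the height above the reactant at its lowest located minimum; which barrier is the lower is said only for gaps over 1.0 kcal/mol. The barriers in the gas phase are 17.5 kcal/mol for the isopropoxy member and 19.7 kcal/mol for the cyclobutyl member, a gap of 2.2 kcal/mol with the isopropoxy member as the lower. In a conductor-like polarizable continuum model of acetonitrile, the isopropoxy member has a barrier of 16.9 kcal/mol and the cyclobutyl member one of 20.1 kcal/mol: the two lie 3.2 kcal/mol apart, and the isopropoxy member has the lower barrier. The barriers move by -0.6 kcal/mol for the isopropoxy member and by +0.4 kcal/mol for the cyclobutyl member between the gas phase and the conductor-like model of acetonitrile; taken as the cyclobutyl member's barrier less the isopropoxy member's, the gap is +2.2 kcal/mol in the gas phase and +3.2 kcal/mol in the conductor-like model of acetonitrile, a move of 1.0 kcal/mol. Over 397 counted pairs, made of 293 reactions of this class, barriers move by 0.9 kcal/mol in the median, gaps by 0.7 kcal/mol, each taken without its sign; in eight of ten pairs the gap moves by 1.5 kcal/mol at most; where the gap is called in the gas phase, in 225 pairs, the order holds in the conductor-like model of acetonitrile in 173, turns in 1 and is too close to call in 51; this pair is among those counted. Turning to a further pair of the class, take the gap in the gas phase as the estimate of the gap in the conductor-like model of acetonitrile, usually to within 1.5 kcal/mol; the barriers themselves move somewhat further: 0.9 kcal/mol in the median against 0.7 kcal/mol, less than twice as far; none of these numbers says how accurate the continuum model is. With 1.0 kcal/mol, the move of this pair's gap lies within the 1.5 kcal/mol that eight of ten keep; and the order stands: the lower barrier is the isopropoxy member's in the gas phase and in the conductor-like model of acetonitrile.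

How often such an estimate holds was counted on some computed cases of the class; for further cases it may hold less often.

The gas-phase barriers are better taken from ωB97M-V/def2-TZVP, which on the same geometries gives 31.2 kcal/mol for the isopropoxy member and 34.5 kcal/mol for the cyclobutyl member.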